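In the step `CS[C:4](=[S:7])[O:8][C@@H:3](C(C)(C)C)[CH3:2]>>CS[C:4]([SH:7])=[O:8].CC(C)(C)[CH:3]=[CH2:2]`, C3 carries a tert-butyl group and C4 a methylthio group. The step drawn here, read from left to right, is a Chugaev elimination. The reactant `CS[C:4](=[S:7])[O:8][C@H:3]([CH3:2])C(C)(C)C` is a xanthate ester of a secondary alcohol. Its carbon C4 has three neighbours: the sulfur S7 by a double bond, the oxygen O8 by a single bond, and the sulfur of the methylthio group by a single bond. O8 links C4 to C3. C3 is a stereocentre and bears O8, C2, the tert-butyl group and one hydrogen. C2 is a methyl carbon, and H2 is one of its three hydrogens. Along the chain of reacting atoms, S7 is joined through C4, O8, C3 and C2 to H2, and S7 and H2 are the two ends of that chain. One bond forms in this step: H2-S7, the new bond between the hydrogen and the sulfur. H2-C2 breaks. C2-C3 rises to a double bond. O8-C4 rises to a double bond, and C4-S7 drops to a single bond. At the saddle point the reacting atoms C2, C3, O8, C4, S7 and H2 form a ring of six atoms. C3-O8 breaks, and the reactant parts into two molecules. One is `[CH2:2]=[CH:3]C(C)(C)C`, an alkene in which C3 keeps the tert-butyl group and its hydrogen and C2 holds two hydrogens. The other is `CS[C:4](=[O:8])[SH:7]`, in which C4, still bearing the methylthio group, is a carbonyl carbon and S7 is a thiol sulfur bearing the former H2. Both barriers are electronic energies in the gas phase, counted from the reactant at its lowest located minimum, on geometries from B3LYP-D3(BJ)/def2-SVP. Between M06-2X/def2-TZVP and ωB97M-V/def2-TZVP this step's barrier moves by -1.7 kcal/mol: from 39.2 kcal/mol to 37.5 kcal/mol. Over 94 steps of the class, computed alike, that change has a median of -1.6 kcal/mol; its middle eight tenths run from -2.0 kcal/mol to -1.1 kcal/mol: this step lies inside that span. For a next step of this class computed alike: add the class's median to the barrier at M06-2X/def2-TZVP and allow for 0.5 kcal/mol: in eight of ten or more of these steps the sum lay that near the barrier at ωB97M-V/def2-TZVP. For this step the sum is 37.6 kcal/mol and the barrier at ωB97M-V/def2-TZVP 37.5 kcal/mol: 0.1 kcal/mol apart, within the allowance; with nothing added the two barriers lie 1.7 kcal/mol apart; this step is itself among the 94 steps counted.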